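In `c1ccc([CH:6]=[N+:3]=[N-:5])cc1.CC(=O)[C:8]#[CH:4]>>CC(=O)[C:8]1=[CH:4][N:5]=[N:3][C@@H:6]1c1ccccc1` the bonds that have to be made are C6-C8 and N5-C4. The step drawn here, read from left to right, is a 1,3-dipolar cycloaddition of a diazo compound to an alkyne. The diazo compound is phenyldiazomethane, and its reacting part is a chain of three atoms: C6 is double-bonded to N3, and N3 is double-bonded to N5. As drawn, N3 carries a formal positive charge and N5 a formal negative charge. C6 bears one hydrogen and the phenyl ring, while N5 bears no substituent. The alkyne contains the triple bond C8-C4. C4 bears one hydrogen, and C8 bears an acetyl group, so a carbonyl carbon with its methyl group stands directly next to the reacting atom C8. The two ends of the alkyne therefore differ, and the drawn product shows how they are paired with the ends of the diazo chain.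

Two bonds form. The new bond C6-C8 joins the phenyl-bearing carbon of the diazo compound to the acetyl-bearing carbon of the alkyne, and the new bond N5-C4 joins the unsubstituted nitrogen to the hydrogen-bearing carbon. C6-N3 drops to a single bond, and C8-C4 drops to a double bond. The drawing has N5-N3 as a double bond on both sides of the arrow. No atom leaves, and every atom of the two molecules appears in the one product, which is drawn without formal charges. The product ring runs through C6, C8, C4, N5 and N3. In it, C6 has four single bonds, to hydrogen, the phenyl ring, N3 and C8, and it is drawn as a stereocentre with one configuration. C8 keeps the acetyl group and C4 keeps its hydrogen, so the phenyl and acetyl groups stand on adjacent ring atoms. At the saddle point the reacting atoms form a ring of five atoms.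

Energies are electronic, at B3LYP-D3(BJ)/def2-SVP in the gas phase, counted from the complex of the two partners; how far a bond has come means the share made of its change in Wiberg bond order between the path's two ends. This step's barrier is 14.9 kcal/mol and its reaction energy -44.1 kcal/mol. The saddle point has C6-C8 at 2.28 Å (bond order 0.26) and N5-C4 at 2.18 Å (bond order 0.32). On the mean the two forming bonds have come 27% of their way at the saddle point; the 233 steps of its class computed alike show a median of 27%, eight of ten between 23% and 30%: this step lies inside that span. Cut in two at their median reaction energy, -44.0 kcal/mol, these steps part so: the more downhill half has its saddle points at a median of 25%, the other half at 28%: in this class the bonds have come less far at the saddle points of the more downhill steps; this step is of the more downhill half. The 87 classes computed alike, cut in three by their median reaction energies: in the most downhill third (-107.9 kcal/mol to -31.5 kcal/mol) the classes' saddle points lie at a median of 27%, in the middle third at 39%, in the third at the uphill end (-9.5 kcal/mol to +39.7 kcal/mol) at 51%; this step's class, at -44.0 kcal/mol, is of the first third; for related steps textbooks know this direction, the more downhill the earlier the saddle point, as the Hammond postulate. On a next step of this step's class allow for 4 points to either side of the class's median: eight of ten or more of its steps lie within that; less far the more downhill that next step is.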